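How far along its path does the saddle point of the step `COC(=O)[C:3](C#N)=[N+:8]=[N-:5].CCO[C:1]#[CH:2]>>CCO[C:1]1=[CH:2][N:5]=[N:8][C@:3]1(C#N)C(=O)OC` lie, and where does that place it among the steps of its class?

C3-C1 and N5-C2 have to be made, and these are the two new bonds of the step. C3-N8 drops to a single bond, and C1-C2 drops to a double bond. No bond between the labelled atoms is drawn as breaking. N8-N5 stands as a double bond on both sides of the arrow. The step drawn here, read from left to right, is a 1,3-dipolar cycloaddition of a diazo compound to an alkyne.

The diazo compound is `COC(=O)[C:3](C#N)=[N+:8]=[N-:5]`. C3 is its diazo carbon, and beside N8 it carries two groups: a methyl ester group, joined through its carbonyl carbon, and a cyano group, joined through its carbon. N8 is the central nitrogen, with a formal positive charge, and N5 is the terminal nitrogen, with a formal negative charge. The alkyne is `CCO[C:1]#[CH:2]`. Its two reacting carbons differ: C1 carries an ethoxy group through oxygen, and C2 is the terminal alkyne carbon, with one hydrogen.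

The step joins the two ends of the three-atom chain C3, N8, N5 to the two alkyne carbons. The carbon bearing the ester and cyano groups bonds to the carbon bearing the ethoxy group, and the terminal nitrogen bonds to the carbon bearing the hydrogen. The product is `CCO[C:1]1=[CH:2][N:5]=[N:8][C@:3]1(C#N)C(=O)OC`. Its ring runs C1, C2, N5, N8, C3 and back to C1, and this structure has no formal charges. C1 keeps the ethoxy group and C2 keeps its hydrogen, and the two are joined by the carbon-carbon double bond of the ring. N5 and N8 are joined by the nitrogen-nitrogen double bond of the ring. C3 is now a ring carbon with four different neighbours, namely C1, N8, the ester carbon and the cyano carbon, and it is drawn with a defined configuration. The groups at the reacting atoms end up as neighbours across C3-C1, with the ethoxy group at one end and the ester and cyano groups at the other. At the transition state the reacting atoms form a ring of five atoms, and the ester carbonyl group is s-cis to the reacting C3-N8 double bond.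

Counted from the complex of the two partners, the energies are electronic, at B3LYP-D3(BJ)/def2-SVP in the gas phase; how far a bond has come is measured by the share made of its change in Wiberg bond order from end to end of the path. This step's barrier is 23.9 kcal/mol and its reaction energy -40.5 kcal/mol. At the saddle point C3-C1 measures 2.29 Å (bond order 0.25) and N5-C2 measures 2.14 Å (bond order 0.34). At the saddle point the two forming bonds have come 28% of their way on the mean; its class, 233 steps computed alike, has a median of 27%, with eight of ten from 23% to 30%: this step lies inside that span. Up to a reaction energy of -44.0 kcal/mol, their median, these steps make up the more downhill half, with saddle points at a median of 25%; the other half at 28%: in this class the bonds have come less far at the saddle points of the more downhill steps; this step is of the less downhill half. Three classes computed alike, in the order of their median reaction energies, each with that median and with the median of how far the bonds have come at its saddle points: this step's own class, 233 steps: -44.0 kcal/mol, 27%; 45 steps of the kind a 1,3-dipolar cycloaddition of an azimine to an alkene: -26.9 kcal/mol, 39%; 210 steps of the kind an electrocyclic ring opening of a cyclobutene: -9.5 kcal/mol, 45%.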